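`Br[C:9]#[N+:8][O-:4].CC(=O)OC[CH:2]=[C:7](C)C>>CC(=O)OC[C@@H:2]1[C:9](Br)=[N:8][O:4][C:7]1(C)C`

`Br[C:9]#[N+:8][O-:4].C[C:7](C)=[CH:2]C=O>>C[C:7]1(C)[O:4][N:8]=[C:9](Br)[C@H:2]1C=O`

The two reactions shown share their class: either one, taken from left to right as drawn, is a 1,3-dipolar cycloaddition of a nitrile oxide to an alkene.

The acetoxymethyl member and the formyl member start from one and the same partner on the left-hand side, the nitrile oxide `[O-:4][N+:8]#[C:9]Br`: bromine on C9, C9 triply bonded to N8, and N8 bonded to O4, with a formal plus charge on N8 and a formal minus charge on O4. The other partner in each is an alkene with a C2-C7 double bond; C7 carries two methyl groups and C2 one hydrogen. The right-hand side of each member is a single molecule with a five-membered ring of C2, C9, N8, O4 and C7. Two bonds are new there: C9-C2 and O4-C7. C2-C7 drops to a single bond, C9-N8 is drawn double in place of triple, and the formal charges on N8 and O4 are gone. No link between two atoms is lost.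

The one change is the group on C2. In the acetoxymethyl member it is a methylene carbon bonded to C2, with the oxygen of an acetate ester further off; in the formyl member it is an aldehyde carbon bonded to C2. Each group sits directly on C2, an atom whose bonds change: on the alkene carbon on the left-hand side, and on the ring carbon between C9 and C7 on the right-hand side.

The four numbers rest on the structures optimised at B3LYP-D3(BJ)/def2-SVP; one definition serves both members: right-hand side less left-hand side, taken between the separate, relaxed molecules of the two sides; only the level changes; the reaction energies stay electronic and in the gas phase; lower means further towards the negative; at 1.0 kcal/mol or less apart, two reaction energies are too close to call.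

For the reaction energy at B3LYP-D3(BJ)/def2-SVP the calculation returns -53.1 kcal/mol for the acetoxymethyl member and -45.5 kcal/mol for the formyl member: a difference of 7.6 kcal/mol, and the acetoxymethyl member lies lower.

The reaction energies at B3LYP-D3(BJ)/def2-TZVP are -49.0 kcal/mol (the acetoxymethyl member) and -43.1 kcal/mol (the formyl member); the two differ by 5.9 kcal/mol, with the acetoxymethyl member the lower.

Subtracting the acetoxymethyl member's reaction energy from the formyl member's gives the energy of a formal exchange: the formyl member's reaction forwards, the acetoxymethyl member's backwards.

Between B3LYP-D3(BJ)/def2-SVP and B3LYP-D3(BJ)/def2-TZVP the shifts in reaction energy are +4.1 kcal/mol for the acetoxymethyl member, +2.4 kcal/mol for the formyl member: the difference goes from +7.6 kcal/mol to +5.9 kcal/mol, a change of 1.7 kcal/mol.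

For 865 pairs from 961 reactions of the class, the median shift of a reaction energy is 4.4 kcal/mol in size, the median change of a difference 0.5 kcal/mol; eight in ten differences change by 0.9 kcal/mol or less; for the 624 pairs that can be ranked at B3LYP-D3(BJ)/def2-SVP, the ranking at B3LYP-D3(BJ)/def2-TZVP is the same in 541, reversed in none and too close to call in 83; that count includes this pair.

If a further pair from the class is to be judged, carry the difference at B3LYP-D3(BJ)/def2-SVP over unchanged; eight times out of ten the difference at B3LYP-D3(BJ)/def2-TZVP lies within 0.9 kcal/mol of that; of the 624 ranked pairs the ranking survives in 541; the 0.5 kcal/mol of a difference compares with 4.4 kcal/mol for a reaction energy on its own: at least double; what is measured is the change of level, not the error of either level.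

Carried over unchanged, this pair's difference would be off by 1.7 kcal/mol, outside the 0.9 kcal/mol allowed; and the acetoxymethyl member keeps the lower reaction energy from B3LYP-D3(BJ)/def2-SVP to B3LYP-D3(BJ)/def2-TZVP.

How often such an estimate holds was counted on some computed cases of the class; for further cases it may hold less often.

The reaction energies are better taken from ωB97M-V/def2-TZVP, which on the same geometries gives -60.5 kcal/mol for the acetoxymethyl member and -55.3 kcal/mol for the formyl member.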